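The bonds that have to be made in `[CH:5]#[N+:9][NH-:3].CCC[C:4]1=[CH:2]CCCC1>>CCC[C@:4]12CCCC[C@H:2]1[CH:5]=[N:9][NH:3]2` are C5-C2 and N3-C4. Both are new sigma bonds, and they join the two ends of one molecule to the two carbons of the ring double bond of the other. No bond is drawn to break outright. C2-C4 drops to a single bond. C5-N9 is drawn triple on the left and double on the right. In `[CH:5]#[N+:9][NH-:3]`, C5 carries one hydrogen, N9 bears the formal positive charge, and N3, with its hydrogen, bears the formal negative charge. In `CCC[C:4]1=[CH:2]CCCC1`, C4 carries the propyl group, C2 carries one hydrogen, and both belong to a ring of six carbons. The product `CCC[C@:4]12CCCC[C@H:2]1[CH:5]=[N:9][NH:3]2` holds a five-membered ring through C4, C2, C5, N9 and N3, fused to the six-membered carbon ring at C2 and C4.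

As drawn, from left to right, this step is a 1,3-dipolar cycloaddition of a nitrile imine to an alkene.

How high is the barrier of this step? From which starting point is it counted, and how far does its value depend on the level of theory? All of these questions concern one and the same saddle point, at which the reacting atoms form a ring of five atoms.

In what comes next, energies are given in electronic energy at ωB97M-V/def2-TZVP//B3LYP-D3(BJ)/def2-SVP in the gas phase and a barrier is counted from the separated molecules, unless something else is named. Here the step has a barrier of 11.5 kcal/mol at ωB97M-V/def2-TZVP//B3LYP-D3(BJ)/def2-SVP in the gas phase, in electronic energy, above the separated molecules.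

The separated molecules are one possible start. The two partners also form a complex, and this minimum at the reactant end of the path is a starting point of its own. The same saddle point then carries a barrier of 15.2 kcal/mol at ωB97M-V/def2-TZVP//B3LYP-D3(BJ)/def2-SVP in the gas phase, in electronic energy, above the complex of the two partners. The two zeros also stand apart at the level of the geometries. Counted from the complex of the two partners the barrier in electronic energy at B3LYP-D3(BJ)/def2-SVP in the gas phase is 5.2 kcal/mol higher than counted from the separated molecules. One caution: in a basis of this size each partner borrows the other's basis functions once the two are close, which lowers the complex and the transition state by a few kcal/mol against the separated molecules (basis-set superposition).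

Now the level of theory. The structures stay as they are, and only the energy evaluated on them changes. Level after level on the same structures (the saddle point and the minima on both sides, from B3LYP-D3(BJ)/def2-SVP), the barrier in electronic energy above the separated molecules in the gas phase reads 7.4 kcal/mol at B3LYP-D3(BJ)/def2-SVP, 10.1 kcal/mol at B3LYP-D3(BJ)/def2-TZVP, 9.5 kcal/mol at PBE0-D3(BJ)/def2-TZVP, 13.3 kcal/mol at ωB97X-D/def2-TZVP and 11.5 kcal/mol at ωB97M-V/def2-TZVP. Three shifts measure these readings against the level of the geometries. Keeping the functional, set against B3LYP-D3(BJ)/def2-SVP, B3LYP-D3(BJ)/def2-TZVP//B3LYP-D3(BJ)/def2-SVP raises the barrier, counted from the separated molecules, by 2.7 kcal/mol; both barriers are in electronic energy in the gas phase. For a second functional, set against B3LYP-D3(BJ)/def2-SVP, PBE0-D3(BJ)/def2-TZVP//B3LYP-D3(BJ)/def2-SVP raises the barrier, counted from the separated molecules, by 2.1 kcal/mol; both barriers are in electronic energy in the gas phase. The third shift closes the set: set against B3LYP-D3(BJ)/def2-SVP, ωB97X-D/def2-TZVP//B3LYP-D3(BJ)/def2-SVP raises the barrier, counted from the separated molecules, by 5.9 kcal/mol; both barriers are in electronic energy in the gas phase.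

Where does the step lead? The path ends at the fused product. The step has a reaction energy of -54.5 kcal/mol at B3LYP-D3(BJ)/def2-SVP in the gas phase, in electronic energy, between the minima at the two ends of the path. The path has a reaction energy of -61.6 kcal/mol at ωB97M-V/def2-TZVP//B3LYP-D3(BJ)/def2-SVP in the gas phase, in electronic energy, between the minima at the two ends of the path.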